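`CCC/[CH:8]=[CH:7]/[CH2:2][O:4][CH:9]=[CH2:1]`

What does exchanging the propyl group on C8 of `[CH2:1]=[CH:9][O:4][CH2:2]/[CH:7]=[CH:8]/CCC` for the cyanomethyl group of `C=COC/C=C/CC#N` do to this rearrangement?

The bonds change in a ring of six atoms: C1, C9, O4, C2, C7 and C8. Drawn with its labels, the propyl reactant is `CCC/[CH:8]=[CH:7]/[CH2:2][O:4][CH:9]=[CH2:1]`, and the cyanomethyl reactant is `N#CC/[CH:8]=[CH:7]/[CH2:2][O:4][CH:9]=[CH2:1]`. C1 and C8 stand at the two ends of the chain, and joining them closes the ring. C1-C8 forms and O4-C2 breaks. C9-O4 rises to a double bond, and C2-C7 rises to a double bond. C1-C9 drops to a single bond, and C7-C8 drops to a single bond. The products are `[CH2:2]=[CH:7][C@H:8]([CH2:1][CH:9]=[O:4])CCC` and `[CH2:2]=[CH:7][C@@H:8](CC#N)[CH2:1][CH:9]=[O:4]`, each with an aldehyde end at C9.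

The group that varies sits directly on C8, an atom that gains a bond. Both groups are joined to C8 through a methylene carbon, and in the cyanomethyl member that carbon bears the cyano group. The rest of the two molecules is identical.

What does this exchange do to the barrier, and what happens to the two bonds that form and break? Barriers are counted from the reactant at its lowest located minimum; unless something else is named they are given in electronic energy, in the gas phase, at ωB97M-V/def2-TZVP//B3LYP-D3(BJ)/def2-SVP. In the calculation, going from the cyanomethyl member to the propyl member lowers the barrier in electronic energy above the reactant at its lowest located minimum at ωB97M-V/def2-TZVP//B3LYP-D3(BJ)/def2-SVP in the gas phase by 1.4 kcal/mol, from 34.5 kcal/mol to 33.1 kcal/mol.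

At the transition state, begin with C1-C8, the bond that closes on the atom carrying the group, and then take O4-C2. The bond orders are of Wiberg's kind, in the IAO basis, at B3LYP-D3(BJ)/def2-SVP. Set side by side, the two members are about the same in the C1-C8 distance, the O4-C2 distance, the share of its change in bond order that C1-C8 has made and the share of its change in bond order that O4-C2 has made, all at the transition state.

Which of these two bonds has come further inside each member? At the transition state of the propyl member, C1-C8 is less advanced than O4-C2, and at the transition state of the cyanomethyl member, C1-C8 is less advanced than O4-C2.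

Where does the saddle point stand on the path from reactant to product? For these two rearrangements, the transition state is central in both members.

Where does the step end? The reaction energy in electronic energy between the separate, relaxed molecules of the two sides at ωB97M-V/def2-TZVP//B3LYP-D3(BJ)/def2-SVP in the gas phase for the cyanomethyl member, -18.1 kcal/mol, is lower than that for the propyl member, -15.5 kcal/mol.

And what of the barriers at the geometry's own level? The barrier in electronic energy above the reactant at its lowest located minimum at B3LYP-D3(BJ)/def2-SVP in the gas phase for the cyanomethyl member, 29.4 kcal/mol, and that for the propyl member, 28.5 kcal/mol, are about the same.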